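A: Take the step `O1[C@@H]([C@@H]([C@H]([C@@H]([C@H]1CN)O)O)N)O[C@@H]1[C@H](CC[N:1](C)[C@@H](CO)C1)N.[CH3:9][Cl:3]>>OC[C@@H]1[N+:1](CC[C@H](N)[C@@H](O[C@@H]2[C@@H]([C@@H](O)[C@H](O)[C@@H](CN)O2)N)C1)(C)[CH3:9].[Cl-:3]`. The forecaster reasoned that two neutral molecules would have to separate charge here, and it thought that this would dominate the energy.

B: What is the step, as drawn?

A: The drawing shows a halide displacement at carbon by a tertiary amine.

B: Which bonds are in play?

A: N1-C9 forms and C9-Cl3 breaks. N1 carries a methyl group and stands in a ring, and the ring carbon next to it bears a hydroxymethyl group.

B: What did the forecaster make of N1 as the attacking atom?

A: The forecaster judged N1 a fairly good nucleophile. It reasoned that the ring and the neighbouring carbon would hinder N1. The forming bond should therefore be somewhat longer than for a small amine. C9-Cl3 should be stretched well beyond its normal length.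

B: And the energy? How did that estimate come together?

A: The forecaster began with an electronic barrier for the charge separation. Hydroxyl and amino groups might offer the departing chloride some stabilisation, at a small cost for folding the substrate. Joining two species into one was thought to add a further free-energy charge on top.

B: Now the calculation. What are its terms?

A: Barriers start from the separate molecules, as gas-phase free energy (low modes treated after Grimme, at 298 K and 1 atm), if nothing else is said. A neural network potential named OrbMol v2 produced both geometries and energies.

B: Begin with the bond that breaks.

A: The chloromethane shows C9-Cl3 measuring 1.78 Å at the start of the path, and the saddle point has C9-Cl3 at 2.35 Å at the transition state. The guess of 2.42 Å for C9-Cl3 is 0.07 Å longer than the calculated value.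

B: What about the new bond?

A: Here the optimised structure has N1-C9 of length 1.94 Å at the saddle point. The guess of 2.00 Å for N1-C9 is 0.06 Å longer than the calculated value. Beside that stands an N1-C9 distance of 1.50 Å at the path's end.

B: What is the angle at the methyl carbon?

A: The computed saddle point has N1-C9-Cl3 at 178° at the transition state.

B: How far has each bond changed there?

A: GFN2-xTB provided both the charges and the Wiberg bond orders. The structure carries an N1-C9 bond order of 0.43 at the transition state and a C9-Cl3 bond order of 0.48.

B: Which leaves the energy. How high is the climb?

A: The computation returns a barrier of 42.9 kcal/mol. The blind guess of 33.0 kcal/mol for the barrier lies 9.9 kcal/mol under the calculated value. The path started from a single initial conformer. The potential approximates ωB97M-V in def2-TZVPD.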